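The cyano member: `N#C/[CH:5]=[CH:8]\[CH:6]=[CH2:7].N#C[C:9]#[CH:3]>>N#C[C@H:5]1[CH:8]=[CH:6][CH2:7][CH:3]=[C:9]1C#N`

The methoxy member: `CO/[CH:5]=[CH:8]\[CH:6]=[CH2:7].N#C[C:9]#[CH:3]>>CO[C@@H:5]1[CH:8]=[CH:6][CH2:7][CH:3]=[C:9]1C#N`

The pair shown is made of two reactions of a single class: from left to right as drawn, a Diels-Alder reaction with an alkyne as the dienophile each time.

Both left-hand sides hold the same alkyne, with a hydrogen on C3 and a cyano group on C9, beside a diene whose four carbons run C5, C8, C6, C7, with double bonds at C5-C8 and C6-C7 and a methylene end at C7. Each right-hand side is a single molecule, a six-membered carbon ring made up of C5, C8, C6, C7, C3 and C9. Two bonds are new there: C7-C3 forms and C5-C9 forms, and these two close the ring. C8-C5 drops to a single bond. C7-C6 drops to a single bond. C6-C8 rises to a double bond. C3-C9 is a triple bond on the left and a double bond on the right. The one changed group sits on C5: a cyano group in the cyano member, and in the methoxy member a methoxy group bound through its oxygen. On the left-hand side C5 is the diene carbon at the far end from C7. On the right-hand side the group is on the same carbon, a ring atom bonded to C9, C8 and a hydrogen. The group therefore stands directly on an atom whose bonds change, on both sides.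

Right-hand side less left-hand side, taken between the separate, relaxed molecules of the two sides: that is either member's reaction energy; lower means more negative or less positive, and a lower member is named only where the two differ by more than 1.0 kcal/mol; the same structures, those optimised in the gas phase, are used in both media; the four reaction energies are electronic energies, computed at B3LYP-D3(BJ)/def2-SVP.

Taken in the gas phase, the reaction energy is -58.8 kcal/mol in the cyano member's case and -62.0 kcal/mol in the methoxy member's: the methoxy member is lower in reaction energy by 3.2 kcal/mol.

For the reaction energy in a conductor-like polarizable continuum model of acetonitrile the calculation returns -59.3 kcal/mol for the cyano member and -61.3 kcal/mol for the methoxy member; the methoxy member's reaction energy is the lower of the two, by 2.0 kcal/mol.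

The difference, the methoxy member's reaction energy less the cyano member's, is what a formal exchange would cost or give: the methoxy member's reaction forwards together with the cyano member's backwards.

Putting the conductor-like model of acetonitrile in place of the gas phase shifts the cyano member's reaction energy by -0.5 kcal/mol and the methoxy member's by +0.7 kcal/mol; the difference between the two changes by 1.2 kcal/mol, from -3.2 kcal/mol to -2.0 kcal/mol.

For 67 pairs from 89 reactions of the class, a pair's difference changes by a median of 0.4 kcal/mol, against 1.1 kcal/mol for a reaction energy alone, both as sizes; in eight pairs out of ten the change is 0.9 kcal/mol or less; a lower member is named in the gas phase in 53 pairs; in the conductor-like model of acetonitrile that member stays lower in 46, gives way in none, and the call is too close in 7; this pair is part of that count.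

For one more pair from the class, take the difference as it stands in the gas phase and use that value in the conductor-like model of acetonitrile: eight pairs out of ten stay within 0.9 kcal/mol; of the 53 ranked pairs the ranking survives in 46; single reaction energies are shifted at least twice as much, 1.1 kcal/mol against 0.4 kcal/mol in the median; the accuracy of the continuum model is not what these counts test.

In this pair the difference changes by 1.2 kcal/mol, outside the rule's 0.9 kcal/mol; and the methoxy member keeps the lower reaction energy from the gas phase to the conductor-like model of acetonitrile.

How often such an estimate holds was counted on some computed cases of the class; for further cases it may hold less often.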